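Notes to self on the step `N#CC[N:3]=[N+:6]=[N-:8].COC(OC)[CH:9]=[CH2:5]>>COC(OC)[C@H:9]1[N:3](CC#N)[N:6]=[N:8][CH2:5]1`. Start with what sits where. In the azide `N#CC[N:3]=[N+:6]=[N-:8]` the inner nitrogen N3 carries a methylene group that ends in a cyano group, N6 is the middle nitrogen with the formal positive charge, and N8 is the free end with the formal negative charge. In the alkene `[CH2:5]=[CH:9]C(OC)OC` the carbon C9 carries the dimethoxymethyl group, and C5 is the unsubstituted methylene end. The bond N3-C9 forms and the bond N8-C5 forms, so a ring closes, and C9-C5 and N3-N6 each drop to a single bond. The reacting atoms at the transition state make a ring of five atoms. The product is `COC(OC)[C@@H]1CN=NN1CC#N`.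

Before any number, the view from the structures alone. The forecaster reasoned that the cyano-bearing arm would make the azide a somewhat keener partner. It thought that the acetal group would leave the alkene without a pronounced push either way. Neither partner was expected to be much activated, so the forecaster pictured an ordinary azide plus alkene addition whose main cost would be bending the azide. For the energy of reaction the forecaster argued that two pi bonds would be traded for two sigma bonds, and that the energy released should stay below that of the alkyne cases.

Convention for everything below: the level is ωB97M-V/def2-TZVP//B3LYP-D3(BJ)/def2-SVP in the gas phase and the energies are given in electronic energy, unless something else is named; a barrier is counted from the separated molecules. With that fixed, the saddle point stands at a barrier in electronic energy above the separated molecules at ωB97M-V/def2-TZVP//B3LYP-D3(BJ)/def2-SVP in the gas phase that comes to 13.6 kcal/mol. On the height of the climb: the blind forecast of 22.0 kcal/mol for the barrier in electronic energy above the separated molecules at ωB97M-V/def2-TZVP//B3LYP-D3(BJ)/def2-SVP in the gas phase was 8.4 kcal/mol too high. The two sides of the equation are separated by a -37.5 kcal/mol reaction energy in electronic energy between the separate, relaxed molecules of the two sides at ωB97M-V/def2-TZVP//B3LYP-D3(BJ)/def2-SVP in the gas phase. The blind forecast of -31.0 kcal/mol for the reaction energy in electronic energy between the separate, relaxed molecules of the two sides at ωB97M-V/def2-TZVP//B3LYP-D3(BJ)/def2-SVP in the gas phase was 6.5 kcal/mol too high.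

Now the same saddle point in other kinds of energy. As a first correction, going from electronic energy to electronic energy with zero-point energy at B3LYP-D3(BJ)/def2-SVP in the gas phase raises the barrier, counted from the separated molecules, by 1.5 kcal/mol. Next, going from electronic energy to enthalpy at B3LYP-D3(BJ)/def2-SVP in the gas phase moves the barrier, counted from the separated molecules, by 0.7 kcal/mol, which counts as about the same.

The free energy of activation is the free energy of the saddle point minus that of the starting molecules.

Here the calculation arrives at a barrier in free energy (harmonic, 1 atm) above the separated molecules at ωB97M-V/def2-TZVP//B3LYP-D3(BJ)/def2-SVP in the gas phase that comes to 28.9 kcal/mol. With the other treatment of the low modes I get a barrier in free energy (low modes after Grimme, 1 atm) above the separated molecules at ωB97M-V/def2-TZVP//B3LYP-D3(BJ)/def2-SVP in the gas phase that comes to 29.2 kcal/mol. Changing the standard state leaves a barrier in free energy (harmonic, 1 M) above the separated molecules at ωB97M-V/def2-TZVP//B3LYP-D3(BJ)/def2-SVP in the gas phase that comes to 27.1 kcal/mol, and with both changes it is a barrier in free energy (low modes after Grimme, 1 M) above the separated molecules at ωB97M-V/def2-TZVP//B3LYP-D3(BJ)/def2-SVP in the gas phase that comes to 27.3 kcal/mol.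

Last, the level of theory, geometries kept as they are: on the geometries optimised at B3LYP-D3(BJ)/def2-SVP, the saddle point's and those of the minima on both sides, the barrier in electronic energy above the separated molecules in the gas phase comes to 6.1 kcal/mol at B3LYP-D3(BJ)/def2-SVP, 15.5 kcal/mol at M06-2X/def2-TZVP, 11.0 kcal/mol at PBE0-D3(BJ)/def2-TZVP, 10.3 kcal/mol at ωB97X-D/def2-SVP and 13.6 kcal/mol at ωB97M-V/def2-TZVP. Written as shifts for quick lookup: set against B3LYP-D3(BJ)/def2-SVP, ωB97X-D/def2-SVP//B3LYP-D3(BJ)/def2-SVP raises the barrier, counted from the separated molecules, by 4.2 kcal/mol, both in electronic energy in the gas phase. Then set against B3LYP-D3(BJ)/def2-SVP, PBE0-D3(BJ)/def2-TZVP//B3LYP-D3(BJ)/def2-SVP raises the barrier, counted from the separated molecules, by 4.9 kcal/mol, both in electronic energy in the gas phase. And finally set against B3LYP-D3(BJ)/def2-SVP, M06-2X/def2-TZVP//B3LYP-D3(BJ)/def2-SVP raises the barrier, counted from the separated molecules, by 9.4 kcal/mol, both in electronic energy in the gas phase.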